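`Br[C:1]([CH:6]=[CH2:9])=[CH2:3].COC[CH:2]=[O:7]>>COC[C@H:2]1[CH2:9][CH:6]=[C:1](Br)[CH2:3][O:7]1`

`Br[C:1]([CH:6]=[CH2:9])=[CH2:3].C1CC1[CH:2]=[O:7]>>Br[C:1]1=[CH:6][CH2:9][C@H:2](C2CC2)[O:7][CH2:3]1`

Read from left to right, both reactions drawn here are of one class: each is a hetero-Diels-Alder reaction of a diene with a heterodienophile.

The single change between the two structures: the group on C2 of the aldehyde, methoxymethyl in the methoxymethyl member and cyclopropyl in the cyclopropyl member. Everything else in the drawing is shared. The diene is a four-carbon chain in the order C3, C1, C6, C9, with double bonds at C1-C3 and C9-C6 and a bromine on C1. The heterodienophile is the aldehyde's carbonyl, C2-O7: methoxyacetaldehyde in the methoxymethyl member, cyclopropanecarbaldehyde in the cyclopropyl member. The methoxymethyl group is a methylene carrying a methoxy oxygen; the cyclopropyl group is a three-carbon ring joined through one ring carbon.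

For both members, two bonds form, C9-C2 and C3-O7, joining the ends of the chain to the carbonyl. C2-O7, C1-C3 and C9-C6 each drop to a single bond, and C6-C1 rises to a double bond. As drawn, no bond breaks. The varied group sits directly on C2, an atom that gains a bond. Each product is a six-membered ring of C2, C9, C6, C1, C3 and O7, with its double bond at C6-C1, the bromine on C1 and the varied group on C2, drawn as a stereocentre.

Both kinds of energy are computed on one set of geometries, optimised at B3LYP-D3(BJ)/def2-SVP, with the harmonic frequencies from there; the level and the medium stay the same throughout: B3LYP-D3(BJ)/def2-SVP, in the gas phase; the zero of both barriers is the separated molecules; at 1.0 kcal/mol or less a gap counts as too close to call; a free energy here means 298.15 K and an ideal gas at 1 atm for every molecule; at the saddle point the two molecules move as one: of two molecules' translation and rotation only one molecule's is left, and the free energy counts that loss where the electronic energy does not.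

The methoxymethyl member comes to a barrier of 17.9 kcal/mol in electronic energy, the cyclopropyl member to one of 24.4 kcal/mol; the gap is 6.5 kcal/mol, and the lower barrier is the methoxymethyl member's.

For the methoxymethyl member the barrier in free energy is 33.0 kcal/mol, for the cyclopropyl member it is 39.4 kcal/mol; between the two lies a gap of 6.4 kcal/mol, the methoxymethyl member being the lower.

The barriers move by +15.1 kcal/mol for the methoxymethyl member and by +15.0 kcal/mol for the cyclopropyl member between electronic energy and free energy; taken as the cyclopropyl member's barrier less the methoxymethyl member's, the gap is +6.5 kcal/mol in electronic energy and +6.4 kcal/mol in free energy, a move of 0.1 kcal/mol.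

Across 509 counted pairs of 516 reactions in this class, by size, the median move is 15.2 kcal/mol for a barrier and 0.4 kcal/mol for a gap, and eight gaps of ten move by 0.7 kcal/mol or less; among the 357 pairs with a called gap in electronic energy the order is the same in free energy for 325, the other way round for none and too close to call for 32; this pair is among those counted.

Should a further pair of this class come up, the gap in electronic energy carries over to free energy as it is, within 0.7 kcal/mol in eight cases of ten; a barrier by itself moves by 15.2 kcal/mol in the median, at least twice as far as a gap (0.4 kcal/mol); these numbers leave aside how near the harmonic treatment comes to the truth.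

This pair's own move of the gap, 0.1 kcal/mol, lies within the 0.7 kcal/mol that covers eight cases of ten; and the order stands: the lower barrier is the methoxymethyl member's in electronic energy and in free energy.

How often such an estimate holds was counted on some computed cases of the class; for further cases it may hold less often.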